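At the reactant end of the path stands the bicyclic compound `O=[C:9]1[C@@H:3]2[CH:5]=[CH:10][C@H:6]([O:1]1)[CH:4]=[C:8]2c1ncco1`. The drawing shows a six-membered carbon ring spanned by a two-atom bridge, with an oxazole ring as its one substituent. The bridgeheads are C3 and C6. C3 carries C9, the carbonyl carbon of the bridge, and C6 carries O1, the ring oxygen of the bridge, while O1 and C9 are bonded to each other. Within the carbon ring, C3 is linked to C5 and C8, and C6 is linked to C10 and C4. C5 and C10 share one carbon-carbon double bond, C8 and C4 share the other, and C8 carries the oxazole ring through its carbon between oxygen and nitrogen.

The step as drawn runs `O=[C:9]1[C@@H:3]2[CH:5]=[CH:10][C@H:6]([O:1]1)[CH:4]=[C:8]2c1ncco1>>O=[C:9]=[O:1].c1coc(-[c:8]2[cH:3][cH:5][cH:10][cH:6][cH:4]2)n1`. The step drawn here, read from left to right, is a retro-Diels-Alder loss of carbon dioxide from the bicyclic adduct of a 2-pyrone and an alkyne. Two bonds break, C3-C9 and C6-O1. The bridge leaves as `O=[C:9]=[O:1]`, in which O1-C9 rises to a double bond, and the six carbons C3, C5, C10, C6, C4 and C8 remain as the phenyl ring of `[cH:10]1[cH:5][cH:3][c:8](-c2ncco2)[cH:4][cH:6]1`, still bearing the oxazole ring at C8.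

The drawing alone leaves three matters open: the height of the barrier, the place of the transition state, and the order of the two bond changes. For the numbers that bear on them, unless something else is named, an energy here is an electronic energy at B3LYP-D3(BJ)/def2-SVP in the gas phase, and a barrier is counted from the minimum at the reactant end of the path. Likewise, by bond order is meant the Wiberg bond order in the IAO basis, by charge the IAO charge.

The bonds to look at are C3-C9 and C6-O1, which tie the bridge to C3 and C6: at 1% of the stretch of the path in which the bonds change the electronic energy at B3LYP-D3(BJ)/def2-SVP in the gas phase is 3.4 kcal/mol above the minimum at the reactant end of the path, with C3-C9 at 1.56 Å (bond order 0.88), C6-O1 at 1.57 Å (0.82).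

Where does the transition state lie? The transition state comes at 34% of the stretch of the path in which the bonds change. How high does it stand? The calculation gives a 13.8 kcal/mol barrier in electronic energy above the minimum at the reactant end of the path at B3LYP-D3(BJ)/def2-SVP in the gas phase. Beside it the calculation places an 18.9 kcal/mol barrier in electronic energy above the minimum at the reactant end of the path at ωB97M-V/def2-TZVP//B3LYP-D3(BJ)/def2-SVP in the gas phase. How far have the two breaking bonds come there? The two breaking bonds have made 38% of their change in bond order at the transition state, on average: by that measure (under 40% early, over 60% late) it is early; where it lies on the way, in per cent of the stretch, is another measure.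

The path has a single stage. Do the two bonds change together or one after the other? Along the path C3-C9 lags behind C6-O1. In terms of position on the path, C6-O1 reaches half of its change at 35% of the stretch of the path in which the bonds change, and C3-C9 reaches half of its change at 52% of that stretch.

Then the eye returns to C3-C9 and C6-O1: at 52% of the stretch of the path in which the bonds change the electronic energy at B3LYP-D3(BJ)/def2-SVP in the gas phase is 9.1 kcal/mol above the minimum at the reactant end of the path, with C3-C9 at 1.88 Å (bond order 0.45), C6-O1 at 2.07 Å (0.22). At 52% of that stretch the path is not yet at its end: the energy there lies 63.0 kcal/mol above the minimum at the product end of the path. For the whole step, the calculation finds a reaction energy of -53.9 kcal/mol in electronic energy between the minima at the two ends of the path at B3LYP-D3(BJ)/def2-SVP in the gas phase.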